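I start with the drawing: `c1cccc2sc(SCC(=O)N(c3c(Cl)ccc(C(=O)O)[c:3]3)C[CH:6]=[CH2:8])nc12>>N1(C(CSc2sc3ccccc3n2)=O)c2c(Cl)ccc(C(=O)O)[c:3]2[C@H:6](C1)[CH2:8]`. C3 is an aryl carbon with an open valence. One of its ring neighbours carries the carboxylic acid group. The other ring neighbour carries the nitrogen. That nitrogen bears the allyl group and an acyl group. The next ring carbon beyond the nitrogen-bearing carbon carries the chlorine. C6 is the inner alkene carbon of the allyl group, and C8 is its terminal carbon. In kind, the step is a five-membered ring closure by an aryl radical on an allyl group. One bond forms: C6-C3. C8-C6 becomes a single bond. In the product, C8 carries the radical.

What should the structures promise? The forecaster reasoned that the aryl radical would be very reactive because its unpaired electron would not be delocalised into the ring. It reasoned that trading the alkene's weak second bond for a strong bond to an aryl carbon would release much energy, so the barrier should be small and the forming bond should be long at the saddle point. It expected the tether to push the barrier above that of an intermolecular addition. It expected the ring constraint to shorten the forming bond slightly.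

Now the geometry. The alkene has a C8-C6 separation of 1.32 Å at the path's start. Next I look at C6-C3 measuring 2.28 Å at the saddle point, beside C8-C6 of length 1.35 Å in the transition state. The guess of 2.32 Å for C6-C3 is 0.04 Å longer than the calculated value. The closed ring has C6-C3 measuring 1.53 Å at the path's product end, with C8-C6 of length 1.48 Å in the path's last minimum.

How high is the climb? Energies are gas-phase electronic energy, counted from the starting minimum. Both energies and geometries are those of the neural network potential OrbMol v2. The calculation finds a 2.7 kcal/mol barrier. The blind forecast of 6.0 kcal/mol for the barrier lies 3.3 kcal/mol over the calculated value. And the balance of the step? I write down a -30.7 kcal/mol reaction energy between the two end minima. The barrier comes from one starting conformer. The potential imitates ωB97M-V with def2-TZVPD.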